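`COc1ccc(-[c:6]2[n:2][s:8][c:3](=O)[o:5]2)cc1>>COc1ccc([C:6]#[N+:2][S-:8])cc1.O=[C:3]=[O:5]`

`O=[c:3]1[o:5][c:6](-c2ccccc2Cl)[n:2][s:8]1>>O=[C:3]=[O:5].Clc1ccccc1[C:6]#[N+:2][S-:8]`

Each of the two reactions drawn here, read from left to right, is a loss of carbon dioxide from a 1,3,4-oxathiazol-2-one to a nitrile sulfide.

Same in the 4-methoxyphenyl member and the 2-chlorophenyl member: the core, a five-membered ring of one carbon bearing an aryl group, one nitrogen, one sulfur, a carbonyl carbon and one oxygen. Walking round it: C6, N2, S8, C3, O5, back to C6, with a second, exocyclic oxygen double-bonded to C3. Two bonds break in each member: C6-O5 and S8-C3. No bond is drawn as forming between atoms that start apart. C3-O5 rises to a double bond, and C6-N2 is drawn as a triple bond on the product side. The nitrogen-sulfur bond stays. Products, alike in both members: carbon dioxide, made of C3, O5 and the exocyclic oxygen, and a nitrile sulfide, with the aryl group on C6, a formal plus on N2 and a formal minus on the terminal S8. The one change is the aryl group on C6, an atom that loses a bond. In the 4-methoxyphenyl member, that aryl ring carries a methoxy group at the position opposite the carbon attached to C6. In the 2-chlorophenyl member, it carries a chlorine at the position right next to that carbon.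

Both levels use one set of geometries, optimised at B3LYP-D3(BJ)/def2-SVP; which barrier is the lower is said only for gaps over 1.0 kcal/mol; the two barriers have the same kind of zero: the reactant at its lowest located minimum; the kind of energy and the medium stay the same throughout: electronic energy, in the gas phase.

The barriers at B3LYP-D3(BJ)/def2-SVP are 33.4 kcal/mol for the 4-methoxyphenyl member and 31.0 kcal/mol for the 2-chlorophenyl member: the 2-chlorophenyl member has the lower barrier, by 2.4 kcal/mol.

At ωB97M-V/def2-TZVP the barrier is 40.5 kcal/mol for the 4-methoxyphenyl member and 38.3 kcal/mol for the 2-chlorophenyl member; the gap is 2.2 kcal/mol, and the lower barrier is the 2-chlorophenyl member's.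

Going from B3LYP-D3(BJ)/def2-SVP to ωB97M-V/def2-TZVP, the barrier of the 4-methoxyphenyl member moves by +7.1 kcal/mol, that of the 2-chlorophenyl member by +7.3 kcal/mol; with its sign, as the 2-chlorophenyl member's barrier less the 4-methoxyphenyl member's, the gap reads -2.4 kcal/mol and then -2.2 kcal/mol: a move of 0.2 kcal/mol.

With 189 pairs of 157 reactions of this class counted, 7.5 kcal/mol is the median size of a barrier's move and 0.4 kcal/mol that of a gap's; eight of ten gaps move by 1.0 kcal/mol or less; counted over the 73 pairs whose gap is called at B3LYP-D3(BJ)/def2-SVP: the same order at ωB97M-V/def2-TZVP in 71, the other order in none, too close to call in 2; this pair is one of those counted.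

With a further pair of the class in view, the estimate of the gap at ωB97M-V/def2-TZVP is the gap at B3LYP-D3(BJ)/def2-SVP, to within 1.0 kcal/mol in eight cases of ten; against a gap's 0.4 kcal/mol, a barrier's own median move is 7.5 kcal/mol: twice as much or more; how true either level is lies outside these numbers.

Here the gap moves by 0.2 kcal/mol, which is within the allowance of 1.0 kcal/mol; the pair's order holds: the 2-chlorophenyl member has the lower barrier at B3LYP-D3(BJ)/def2-SVP and at ωB97M-V/def2-TZVP.

How often such an estimate holds was counted on some computed cases of the class; for further cases it may hold less often.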